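Bonds to make in `C/[CH:9]=[CH:1]/[CH:2]=[CH2:7].CC1(C)CC(C)(C)[C:4]1=[S:8]>>CC1(C)CC(C)(C)[C:4]12[CH2:7][CH:2]=[CH:1][C@@H:9](C)[S:8]2`: C7-C4 and C9-S8. C4-S8 drops to a single bond. C7-C2 and C1-C9 each drop to a single bond, and C2-C1 rises to a double bond. The product carries a new six-membered ring with sulfur in it, spiro-joined to the four-membered ring of the starting thiocarbonyl compound. C9 still carries its methyl group. The step drawn here, read from left to right, is a hetero-Diels-Alder reaction of a diene with a thiocarbonyl compound.

The saddle point and the minima on both sides were optimised at B3LYP-D3(BJ)/def2-SVP, and every other level in these notes is a single point on those geometries. How high is the barrier at that level? How far does the number differ at the others, and what reaction energy goes with each? The setting, unless another is named: electronic energy, B3LYP-D3(BJ)/def2-SVP, the gas phase, with a barrier measured from the separated molecules.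

Geometry's own level to start: the step needs a barrier of 12.7 kcal/mol in electronic energy above the separated molecules at B3LYP-D3(BJ)/def2-SVP in the gas phase. For the overall step, the calculation has a -29.2 kcal/mol reaction energy in electronic energy between the separate, relaxed molecules of the two sides at B3LYP-D3(BJ)/def2-SVP in the gas phase.

Now the basis set changes and the functional stays. Single points there give a barrier of 16.8 kcal/mol in electronic energy above the separated molecules at B3LYP-D3(BJ)/def2-TZVP//B3LYP-D3(BJ)/def2-SVP in the gas phase. The overall step comes out with a -22.6 kcal/mol reaction energy in electronic energy between the separate, relaxed molecules of the two sides at B3LYP-D3(BJ)/def2-TZVP//B3LYP-D3(BJ)/def2-SVP in the gas phase. Note the shift: in electronic energy in the gas phase, the change from B3LYP-D3(BJ)/def2-SVP to B3LYP-D3(BJ)/def2-TZVP//B3LYP-D3(BJ)/def2-SVP raises the barrier, counted from the separated molecules, by 4.1 kcal/mol.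

What about B3LYP/6-31G(d)? The step needs a barrier of 26.2 kcal/mol in electronic energy above the separated molecules at B3LYP/6-31G(d)//B3LYP-D3(BJ)/def2-SVP in the gas phase. Its overall step carries a -13.5 kcal/mol reaction energy in electronic energy between the separate, relaxed molecules of the two sides at B3LYP/6-31G(d)//B3LYP-D3(BJ)/def2-SVP in the gas phase. As a shift, in electronic energy in the gas phase, the change from B3LYP-D3(BJ)/def2-SVP to B3LYP/6-31G(d)//B3LYP-D3(BJ)/def2-SVP raises the barrier, counted from the separated molecules, by 13.5 kcal/mol.

On to another functional, with the basis set of the geometry's own level. This single point yields a barrier of 11.3 kcal/mol in electronic energy above the separated molecules at PBE0-D3(BJ)/def2-SVP//B3LYP-D3(BJ)/def2-SVP in the gas phase. Beside it goes a -38.2 kcal/mol reaction energy in electronic energy between the separate, relaxed molecules of the two sides at PBE0-D3(BJ)/def2-SVP//B3LYP-D3(BJ)/def2-SVP in the gas phase. For the notes, in electronic energy in the gas phase, the change from B3LYP-D3(BJ)/def2-SVP to PBE0-D3(BJ)/def2-SVP//B3LYP-D3(BJ)/def2-SVP lowers the barrier, counted from the separated molecules, by 1.4 kcal/mol.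

One functional remains, with two basis sets. The basis set of the geometry's own level comes up again. That single point yields a barrier of 18.2 kcal/mol in electronic energy above the separated molecules at ωB97X-D/def2-SVP//B3LYP-D3(BJ)/def2-SVP in the gas phase. Its overall step has a -34.7 kcal/mol reaction energy in electronic energy between the separate, relaxed molecules of the two sides at ωB97X-D/def2-SVP//B3LYP-D3(BJ)/def2-SVP in the gas phase. Written as a shift, in electronic energy in the gas phase, the change from B3LYP-D3(BJ)/def2-SVP to ωB97X-D/def2-SVP//B3LYP-D3(BJ)/def2-SVP raises the barrier, counted from the separated molecules, by 5.5 kcal/mol.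

Then the other basis set, for the same saddle point. Here the step needs a barrier of 20.3 kcal/mol in electronic energy above the separated molecules at ωB97X-D/6-311+G(d,p)//B3LYP-D3(BJ)/def2-SVP in the gas phase. The overall step stands at a -30.1 kcal/mol reaction energy in electronic energy between the separate, relaxed molecules of the two sides at ωB97X-D/6-311+G(d,p)//B3LYP-D3(BJ)/def2-SVP in the gas phase. And the shift: in electronic energy in the gas phase, the change from B3LYP-D3(BJ)/def2-SVP to ωB97X-D/6-311+G(d,p)//B3LYP-D3(BJ)/def2-SVP raises the barrier, counted from the separated molecules, by 7.6 kcal/mol.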